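A: How high is the barrier to turning the ring in these two?

B: Look at the drawings first. Here is `c1(-c2ccc(CC(=O)O)cc2)ccc(NC(C[O:3][c:2]2[n:6](-[c:4]3[cH:8]cc(c[c:7]3Cl)C)[n:5]cc2)=O)c(c1)Cl`, molecule A, and here is `c1[c:17]([O:12][c:14]2[c:10]([o:19]n[cH:11]2)-[c:15]2[c:9]([Cl:18])ccc[cH:16]2)ccc(c1)/C=C/c1cccc(c1)C(O)=O`, molecule B.

A: Where do the numbers come from?

B: Both energies and geometries were produced by OrbMol v2 (a neural network potential).

A: And what moves?

B: The step, each time, is the passage of two linked aromatic rings through one plane. In molecule A, a five-membered ring with two adjacent nitrogens is joined through N6 to C4 of a six-membered carbon ring. In molecule B, a five-membered ring holding O19 beside a ring nitrogen is joined through C10 to C15 of a six-membered carbon ring.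

A: The axis starts at a nitrogen in one and at a carbon in the other. What flanks it?

B: Next to the axis of molecule A, C2 bears an ether oxygen, N5 is bare, C7 bears a chlorine and C8 bears a hydrogen. Around C10-C15 of molecule B, C14 bears an ether oxygen, O19 is bare, C9 bears a chlorine and C16 bears a hydrogen.

A: One pattern, then, with a ring nitrogen in one drawing standing where a ring oxygen stands in the other.

B: Yes. The molecules differ in more than the groups next to the axis. The ether oxygen of molecule A leads into an amide chain and on to an acid, while that of molecule B leads to a benzene ring, a carbon-carbon double bond and a benzoic acid.

A: How does molecule A pass over the top?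

B: At the top C2 of molecule A faces C8 and N5 faces C7. Where C2 of molecule A passes C8, the nearest approach is O3···H8 at 2.02 Å. At the top the twist of one ring against the other of molecule A comes to 1°; it is about 65° at the outset and about 65° at the finish.

A: And molecule B?

B: In the flat form of molecule B C14 lines up with C16, and O19 with C9. Where C14 of molecule B passes C16, O12···H16 closes to 2.24 Å at the top. At the top, where O19 of molecule B meets C9, O19···Cl18 is down to 2.83 Å. The torsion angle C14-C10-C15-C9 of molecule B is 178° at the top. The angle between the two ring planes of molecule B moves from about 60° through 2° at the top to about 50°. C10-C15 of molecule B is 1.47 Å at all three points. A turn about O12-C14 of molecule B comes with the motion.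

A: What are the energies?

B: Gas-phase electronic energy is meant, measured from the starting form. The path of molecule A passes through a saddle point 10.0 kcal/mol above the start for molecule A, and the path of molecule B passes through a saddle point 3.3 kcal/mol above the start for molecule B. A single starting conformer stands behind each barrier.

A: Where do they end up?

B: The end minus the start of molecule A is 0.6 kcal/mol, too little to call one the lower. Counted from the start, the final form of molecule B is 1.1 kcal/mol higher. That form then faces a return barrier of molecule B of 2.2 kcal/mol.

A: Is this the only route over?

B: Each molecule has a single located transition state here, and more may exist.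

A: What stands behind the scale?

B: The potential approximates ωB97M-V with def2-TZVPD.

A: Which barrier is the taller?

B: Molecule A has the higher barrier, 6.7 kcal/mol above that of molecule B.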